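One bond has to form and two have to break in `CC[S@@:4]([CH2:6][CH3:3])=[N:1]C(=O)COC(C)=O>>[CH2:3]=[CH2:6].CC[S:4][NH:1]C(=O)COC(C)=O`: H3-N1 forms, H3-C3 breaks and C6-S4 breaks. The step drawn here, read from left to right, is a syn elimination of a sulfilimine over five centres, the nitrogen taking the beta hydrogen, giving an alkene and a sulfenamide.

Read the reactant `CC[S:4]([CH2:6][CH3:3])=[N:1]C(=O)COC(C)=O` from the sulfur outwards. S4 carries two ethyl groups; C6 and C3 make up one of them, C6 on S4 and C3 as the methyl end, with H3 among the hydrogens of C3. A double bond joins S4 to N1, and N1 bears a carbonyl group, which runs on through a methylene group to an acetate ester. Within the reactant, the chain H3, C3, C6, S4, N1 links the hydrogen to the nitrogen, and H3-N1 forms across it.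

On the right stand two molecules. C3 and C6 leave as `[CH2:3]=[CH2:6]`, joined by a double bond. The rest, `CC[S:4][NH:1]C(=O)COC(C)=O`, keeps the other ethyl group on S4, and N1, now joined to S4 by a single bond, holds the former H3. The carbonyl group on N1, the methylene group and the acetate ester stand alike on both sides of the arrow.

Here the level is B3LYP-D3(BJ)/def2-SVP in the gas phase, energies are told in electronic energy and a barrier is measured from the minimum at the reactant end of the path, save where something else is named. The bond orders are of Wiberg's kind, in the IAO basis. The bonds to look at are H3-N1, H3-C3 and C6-S4. Once 24% of the stretch of the path in which the bonds change lies behind, the electronic energy at B3LYP-D3(BJ)/def2-SVP in the gas phase has come to 15.0 kcal/mol above the minimum at the reactant end of the path; H3-N1 measures 1.85 Å (bond order 0.09), H3-C3 measures 1.12 Å (0.85), C6-S4 measures 2.11 Å (0.76). The path has a single stage.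

With H3 passing from C3 to N1, where does the transition state lie? The transition state is reached at 51% of the stretch of the path in which the bonds change.

How high is the barrier to moving H3 and cutting C6-S4? The calculation gives a barrier that comes to 22.7 kcal/mol above the minimum at the reactant end of the path, in electronic energy at B3LYP-D3(BJ)/def2-SVP in the gas phase. Beside it stands a barrier that comes to 34.1 kcal/mol above the minimum at the reactant end of the path, in electronic energy at ωB97M-V/def2-TZVP//B3LYP-D3(BJ)/def2-SVP in the gas phase.

How far have the changes at H3-N1, H3-C3 and C6-S4 come by the transition state? Judged by how far the bond changes have come at the transition state, 44% on average (under 40% early, over 60% late), the transition state is central; the per cent of the stretch says where it lies on the way, which is another measure.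

Do H3-C3 and H3-N1 change together, or one after the other? Along the path H3-C3 and H3-N1 change together. At the transition state, H3-C3 and H3-N1 are about equally far along. What of C6-S4? C6-S4 has made half of its change by 50% of the stretch of the path in which the bonds change.

Now the same three bonds once more: H3-N1, H3-C3 and C6-S4. Once 98% of the stretch of the path in which the bonds change lies behind, the electronic energy at B3LYP-D3(BJ)/def2-SVP in the gas phase has come to 0.7 kcal/mol below the minimum at the reactant end of the path; H3-N1 measures 1.03 Å (bond order 0.84), H3-C3 measures 2.01 Å (0.05), C6-S4 measures 2.87 Å (0.07). The point at 98% of that stretch is not the path's end: its energy stands 6.8 kcal/mol above the minimum at the product end of the path. The step comes with a -7.5 kcal/mol reaction energy between the minima at the two ends of the path, in electronic energy at B3LYP-D3(BJ)/def2-SVP in the gas phase.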